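How high is the climb when this diene closes to a four-membered ring, and where along the way does the transition state sit?

Good question, and we can take it slowly, starting from the drawing. Here is the reaction, with the reacting atoms numbered: `C[C:1](C)=[C:8](N)/[CH:3]=[C:2](/C)N>>C[C:1]1(C)[C:8](N)=[CH:3][C:2]1(C)N`. Look at the left side, and at what hangs on each of the four chain carbons. C1 carries two methyl groups. C8 is joined to C1 by a double bond and carries an amino group. C3 carries one hydrogen and links C8 to C2. C2 carries a methyl group and an amino group, and a double bond joins it to C3. The reactant has two double bonds in a row, with the single bond C8-C3 between them.

Now compare the right side. C2-C1 forms, joining the two end carbons of the chain. C8-C1 drops to a single bond, and C2-C3 drops to a single bond. C8-C3 rises to a double bond. The product holds a ring of four carbons. Its amino group on C8 sits on the ring's double bond, and its amino group on C2 sits on a saturated ring carbon.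

Before any numbers, let us hear what a forecaster made of these structures. The forecaster reasoned that the new bond and the shift of the double bonds would happen in one continuous stage. It reasoned that a closure of this kind would already be expensive. It expected the groups on C1 and C2 to push the barrier up further. The forecaster thought that only the amino group on C8 would keep a double bond to conjugate with. It concluded that the step would be strongly uphill, and that the transition state should resemble the product. The forecaster expected a late transition state on a path with a single stage.

Now let us follow the reaction along its path, keeping our eyes on the atoms that have to meet. We need two conventions for that. What follows is electronic energy at B3LYP-D3(BJ)/def2-SVP in the gas phase wherever nothing else is named, with each barrier counted from the minimum at the reactant end of the path. As for the bonds, the bond orders are of Wiberg's kind, in the IAO basis.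

The distance to watch is C2-C1, the new bond. At 2% of the stretch of the path in which the bonds change the electronic energy at B3LYP-D3(BJ)/def2-SVP in the gas phase is 34.4 kcal/mol above the minimum at the reactant end of the path, with C2-C1 at 2.69 Å (bond order 0.09).

Where does the transition state lie along this stretch? The transition state comes at 50% of the stretch of the path in which the bonds change. How high is that summit? The calculation finds a 46.8 kcal/mol barrier in electronic energy above the minimum at the reactant end of the path at B3LYP-D3(BJ)/def2-SVP in the gas phase. Beside it stands a 49.8 kcal/mol barrier in electronic energy above the minimum at the reactant end of the path at ωB97M-V/def2-TZVP//B3LYP-D3(BJ)/def2-SVP in the gas phase.

Let us go back over the forecast, one item at a time. On the height of the climb, the blind forecast of 46.0 kcal/mol for the barrier in electronic energy above the minimum at the reactant end of the path at B3LYP-D3(BJ)/def2-SVP in the gas phase came out 0.8 kcal/mol too low, which counts as a hit. As for the summit's place on the path, the blind forecast that the transition state would be late does not hold: judged by how far the bond changes have come, the transition state is central. The forecast that the path would run in one stage holds: the path has a single stage.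

Past the summit, the same distance deserves a second look. At 73% of the stretch of the path in which the bonds change the electronic energy at B3LYP-D3(BJ)/def2-SVP in the gas phase is 42.5 kcal/mol above the minimum at the reactant end of the path, with C2-C1 at 2.06 Å (bond order 0.67). At 73% of that stretch the path is not yet at its end: the energy there lies 28.8 kcal/mol above the minimum at the product end of the path. The step carries a 13.7 kcal/mol reaction energy in electronic energy between the minima at the two ends of the path at B3LYP-D3(BJ)/def2-SVP in the gas phase.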